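Let us look at what is drawn before we ask for any energy. In `CO[Si](OC)(OC)[C:7](=[CH2:5])/[CH:4]=[CH:1]\[CH3:3]` the trimethoxysilyl group sits on C7, and C7 also carries the terminal methylene C5. Next to C7 comes C4, then C1, and C1 bears the methyl carbon C3 with H3 on it. The product is `CO[Si](OC)(OC)/[C:7]([CH3:5])=[CH:4]/[CH:1]=[CH2:3]`. H3-C3 breaks and H3-C5 forms. C3-C1 rises to a double bond and C4-C7 rises to a double bond. C1-C4 drops to a single bond and C7-C5 drops to a single bond.

What would one say from the drawing alone? The forecaster reasoned that the methyl group already lies back toward the methylene end. It reasoned that the diene would still have to bend and that a strong bond to hydrogen would have to stretch, so the climb should be a high one. The forecaster thought the silyl group would take only a small amount off the value for a bare diene. For the reaction energy, the forecaster argued that the new double bond at C7 would be more substituted and that the cis arrangement would be relieved, so the product should be somewhat more stable.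

Now we need a convention: what follows is electronic energy at ωB97M-V/def2-TZVP on geometries from B3LYP-D3(BJ)/def2-SVP in the gas phase wherever nothing else is named, with each barrier counted from the reactant at its lowest located minimum. For this saddle point we write on the board a 36.0 kcal/mol barrier in electronic energy above the reactant at its lowest located minimum at ωB97M-V/def2-TZVP//B3LYP-D3(BJ)/def2-SVP in the gas phase. The blind forecast of 37.0 kcal/mol for the barrier in electronic energy above the reactant at its lowest located minimum at ωB97M-V/def2-TZVP//B3LYP-D3(BJ)/def2-SVP in the gas phase was 1.0 kcal/mol too high, which counts as a hit. On the balance between the two sides, the blind forecast of -4.0 kcal/mol for the reaction energy in electronic energy between the separate, relaxed molecules of the two sides at ωB97M-V/def2-TZVP//B3LYP-D3(BJ)/def2-SVP in the gas phase was 1.4 kcal/mol too low, which counts as a hit.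

The same saddle point can be quoted in other kinds of energy. Zero-point energy is the vibrational energy that a molecule keeps even in its lowest vibrational state. Adding it, going from electronic energy to electronic energy with zero-point energy at B3LYP-D3(BJ)/def2-SVP in the gas phase lowers the barrier, counted from the reactant at its lowest located minimum, by 2.5 kcal/mol. Going from electronic energy to enthalpy at B3LYP-D3(BJ)/def2-SVP in the gas phase lowers the barrier, counted from the reactant at its lowest located minimum, by 3.2 kcal/mol. Then the calculation yields a 34.2 kcal/mol barrier in free energy (harmonic, 1 atm) above the reactant at its lowest located minimum at ωB97M-V/def2-TZVP//B3LYP-D3(BJ)/def2-SVP in the gas phase. With the low modes treated separately we get a 34.2 kcal/mol barrier in free energy (low modes after Grimme, 1 atm) above the reactant at its lowest located minimum at ωB97M-V/def2-TZVP//B3LYP-D3(BJ)/def2-SVP in the gas phase. Changing the standard state leaves us with a 34.2 kcal/mol barrier in free energy (low modes after Grimme, 1 M) above the reactant at its lowest located minimum at ωB97M-V/def2-TZVP//B3LYP-D3(BJ)/def2-SVP in the gas phase.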